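`FC(F)[N+:4]([CH-:7][CH:3]=[CH2:5])=[CH2:6]`

Which atoms join in this molecule, and what does it become?

Take the drawing as it stands: N4 carries a difluoromethyl group, a double bond to the methylene end C6, and a single bond to C7, the carbon with the formal negative charge, while C7 carries a vinyl group made of C3 and C5, in `FC(F)[N+:4]([CH-:7][CH:3]=[CH2:5])=[CH2:6]>>FC(F)[N:4]1[CH:7]=[CH:3][CH2:5][CH2:6]1`.

The step drawn here, read from left to right, is a 1,5-electrocyclisation of a C-vinyl azomethine ylide.

The reactant is one open chain, neutral overall, with the formal positive charge on N4. The product is a neutral five-membered ring holding one nitrogen, and the difluoromethyl group stands on that nitrogen.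

The new bond is C6-C5, which forms between the two methylene ends. No single bond of the reactant is gone. N4-C6 drops to a single bond, C3-C5 drops to a single bond, and C7-C3 rises to a double bond. Beyond their partners, C5 and C6 each carry two hydrogens, and C7 and C3 carry one each.

By reaction energy is meant the difference between the reactant and the product, each at its lowest located minimum; one set of geometries, optimised at B3LYP-D3(BJ)/def2-SVP, serves both levels; electronic energies in the gas phase are used throughout.

From M06-2X/def2-TZVP to ωB97M-V/def2-TZVP this step's reaction energy goes from -50.2 kcal/mol to -53.7 kcal/mol; the shift is -3.5 kcal/mol.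

For this class (124 counted steps), the median shift is -3.5 kcal/mol, with eight of ten between -4.4 kcal/mol and -2.1 kcal/mol; among those counted, this step lies inside that span.

Given a further step of the class, the reaction energy at ωB97M-V/def2-TZVP is estimated as the one at M06-2X/def2-TZVP less 3.5 kcal/mol, allowing 1.4 kcal/mol (how far that span reaches from its median); the margin is on the shift between the two levels alone, not on how accurate either level is.

Worked on this step, -50.2 kcal/mol less 3.5 kcal/mol makes -53.7 kcal/mol: the value at ωB97M-V/def2-TZVP, to the tenth.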